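Notes to self, reading the drawing first, `COC(=O)[C:6]1=[C:2](C(OC)OC)[C@@H:4]2O[C@H:7]1[CH:9]=[CH:5]2>>COC(=O)[c:6]1[c:2](C(OC)OC)[cH:4]o[cH:7]1.[CH:5]#[CH:9]`: a methyl ester sits on C6 through its carbonyl carbon, a dimethoxymethyl group sits on C2, and these two carbons are joined by a double bond. As drawn, from left to right, this step is a retro-Diels-Alder loss of an alkyne from a 7-oxanorbornadiene to a furan.

The reactant is a bicycle with C4 and C7 as its bridgeheads, each bearing one hydrogen and each bonded to the same oxygen. That oxygen is the one-atom bridge. C2 and C6 form one two-carbon bridge, with C2 attached to C4 and C6 attached to C7, so each substituted carbon stands next to a bridgehead. C5 and C9 form the other two-carbon bridge: a double bond with one hydrogen on each carbon and no other group. Going round the carbons gives a six-membered ring of C4, C2, C6, C7, C9 and C5, and the oxygen divides it into two five-membered rings.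

Two bonds break, C4-C5 and C7-C9, and these are the links that tie the bare bridge to the bridgeheads. No new connection between atoms appears anywhere in the step. C9-C5 rises to a triple bond, giving `C#C`, with one hydrogen still on each carbon. In the remaining fragment, C4-C2 rises to a double bond, C6-C7 rises to a double bond, and C2-C6 drops to a single bond. What is new in `COC(=O)[c:6]1[cH:7]o[cH:4][c:2]1C(OC)OC` is the five-membered oxygen ring with those two double bonds: C4 and C7 are now ring carbons flanking the oxygen, each with its hydrogen, while C2 bears the dimethoxymethyl group and C6 the ester.

Barriers from the reactant at its lowest located minimum, in electronic energy, in the gas phase, on geometries optimised at B3LYP-D3(BJ)/def2-SVP. +4.1 kcal/mol: by so much this step's barrier moves from B3LYP-D3(BJ)/def2-SVP, 38.3 kcal/mol, to ωB97M-V/def2-TZVP, 42.4 kcal/mol. The class's own record, 153 steps computed alike: a median move of +5.4 kcal/mol, eight of ten from +3.9 kcal/mol to +7.1 kcal/mol: this step lies inside that span. Add the class's median to a barrier at B3LYP-D3(BJ)/def2-SVP: in eight of ten or more of these steps the sum lay within 1.7 kcal/mol of the barrier at ωB97M-V/def2-TZVP; on a next step of the class allow for as much. This step's own sum, 43.7 kcal/mol, misses its barrier at ωB97M-V/def2-TZVP by 1.3 kcal/mol: within the allowance.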